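The bonds that form and break come first, and this step holds them all: `[CuH:4]<-1<-2(<-[CH:5](=[CH2:1]1)CN(C1CCCC1)[C@@H]1c3ccccc3C(CC1)=O)<-[P:2](C)(CC[P]2(C)C)C>>[Cu:4]<-1([C@H:5]([CH3:1])CN([C@H]2CCC(c3c2cccc3)=O)C2CCCC2)<-[P](CC[P:2]1(C)C)(C)C`. As the drawing has it, C1-H4 forms, and Cu4-H4 and Cu4-C1 break. Arrows mark atoms through which ligands lend electrons to the metal, and neighbouring carbons with arrows are held side-on as one unit. What happens here is an insertion of an alkene into a copper-hydrogen bond that leaves copper on the inner carbon.

Now read the starting drawing around the metal. In the starting complex Cu4 carries bis(dimethylphosphino)ethane. That chelate holds Cu4 through P2 and through the other phosphorus atom, and the ethane bridge between them completes a ring with the metal. Beside it Cu4 carries the hydride H4 and the alkene C5-C1 in its side-on hold. C1 is the terminal methylene of that alkene. C5 carries one hydrogen and the methylene that leads to a tertiary amine, whose nitrogen bears a cyclopentyl ring and a tetralone, attached at the ring carbon next to the benzene ring. The ketone of the tetralone and the stereocentre at the nitrogen-bearing carbon appear unchanged in both drawings. In the final drawing C1 has become a methyl group, C5 is a new stereocentre held to Cu4 by a single bond, and the chelate stays on the metal. The product is an alkyl copper complex.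

The drawing leaves several matters open. Could the hydride add the other way round? The direction of addition was set by the drawing and not found by the calculation, and the direction with Cu4 on C1 is not told here. Could it attack the ketone instead, before it meets the alkene? Whether the hydride would take another group of the molecule first was not examined. Which spin state applies? All three points were computed with paired spins, as a singlet.

Energies and coordinates were produced by OrbMol v2 (a neural network potential); OrbMol v2 imitates ωB97M-V/def2-TZVPD, and a small network taught at this level on similar steps corrected both geometries and energies. How does the hold on the hydrogen change on the way up? In the starting form Cu4-H4 is 1.59 Å, at the top of the barrier 1.61 Å. How far has the hydrogen still to travel to reach C1? At the top of the barrier C1-H4 is 1.64 Å, in the final form 1.09 Å. What becomes of the side-on hold of C1? Cu4-C1 runs from 2.17 Å through 2.09 Å at the top of the barrier to 2.98 Å. And the alkene itself? C5-C1 is 1.36 Å in the starting form, 1.43 Å at the top of the barrier and 1.54 Å in the final form. Cu4-C5 is 2.00 Å in the final form. The chelate answers as well: Cu4-P2 passes from 2.25 Å at the top of the barrier to 2.35 Å in the final form.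

How much energy does the passage ask, and how much does it return? Barriers are counted from the starting form, in gas-phase electronic energy. The path passes over a saddle point 13.2 kcal/mol above the start. One initial conformer underlies the barrier. The end lies 9.9 kcal/mol below the start. Electronic energies contain no zero-point energy, and a hydrogen moves in this step. Only this step of the cycle was calculated.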